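How high is the barrier for this step at rhodium? Before you reach for an answer, read the drawing with me: `[Rh+2:5]<-1<-2<-3<-4(<-[c]5(C)[c]1([c-]2(C)[c]4(C)[c]35C)C)(<-[n:4]1n(CC)c2-c(c(=O)n(C)c(=O)n2)nc1-c1sc(c[cH:3]1)C)[O:2]C(=[O:6])C>>[Rh+2:5]<-1<-2<-3<-45(<-[O:2]=C([OH:6])C)(<-[c]6(C)[c]4([c]3(C)[c]2([c-]16C)C)C)<-[n:4]1c(-c2[c:3]5cc(C)s2)nc2-c(n1CC)nc(n(C)c2=O)=O`. Energies and geometries were obtained with the neural network potential OrbMol v2.

What sits on the metal? In the starting complex Rh5 holds pentamethylcyclopentadienyl and acetate. The acetate holds Rh5 through O2, and its carbonyl oxygen O6 stays off the metal. You also find N4 on Rh5. That nitrogen lies in a ring of carbon and nitrogen atoms, fused to a second ring that carries carbonyl groups and a methyl group on the nitrogen between them. An ethyl group sits on the nitrogen next to N4. The carbon on the other side of N4 carries a thiophene ring with a methyl group beside its sulfur. C3 belongs to that thiophene, beside the point of attachment, and it holds H3.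

What kind of step is this? What happens here is a carbon-hydrogen cleavage at rhodium in which a bound carboxylate takes the hydrogen. Which atoms move? As drawn, Rh5-C3 and H3-O6 form, and C3-H3 breaks. Now for what the drawing leaves open. How far does C3 sit from the metal before the step begins? At the start C3 is within reach of Rh5, a contact that is not drawn. In the end, Rh5, N4 and C3 share a new metal-containing ring, and the acetate has become acetic acid, held through O2 with the former H3 on O6.

Follow the hydrogen first. C3-H3 moves from 1.08 Å in the reactant form to 1.32 Å in the transition state. H3-O6 passes from 1.32 Å in the transition structure to 0.98 Å in the product form. Does it travel in line between carbon and oxygen? The angle C3-H3-O6 measures 170° at the saddle. And the metal? At the saddle point Rh5-C3 comes to 2.21 Å; it is 2.57 Å in the reactant form and 2.04 Å in the product form. What does O2 do meanwhile? In the reactant form Rh5-O2 is 2.06 Å, at the transition state 2.09 Å, in the product form 2.16 Å. How do the groups stand around Rh5? The angle N4-Rh5-C3 is 77° at the transition state and 78° in the product form. The angle O2-Rh5-C3 is 99° at the saddle point.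

Now you can turn to the energies. OrbMol v2 imitates ωB97M-V/def2-TZVPD, and a small network taught at this level on similar steps corrected its electronic energies. The whole holds one positive charge, and the counterion was left out. Numbers mean gas-phase electronic energy, counted from the starting minimum. You pay an activation barrier of 9.4 kcal/mol. The barrier comes from one starting conformer. Which form serves as the zero? The barrier starts from the form with one free carboxylate arm, not from the chelate. Where does the step end? The second minimum sits 5.5 kcal/mol below the first. From there the product form faces a barrier that comes to 14.9 kcal/mol for the way back. One last note for your reading of these figures: zero-point energy is not part of the electronic energies, while a hydrogen moves in this step.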